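Start with the drawing: `c1coc(/[CH:2]=[CH:3]/[CH:5]=[CH2:6])c1.C/[CH:4]=[CH:9]\C=O>>C[C@@H:4]1[C@@H:2](c2ccco2)[CH:3]=[CH:5][CH2:6][C@@H:9]1C=O`. One partner has a chain of four carbons, C2, C3, C5 and C6 in a row, with a furan ring on C2 and a methylene end at C6. The other partner carries a methyl group on C4 and a formyl group on C9, the two ends of its double bond. In the product, C6-C9 and C2-C4 form, and a six-membered ring closes through C2, C3, C5, C6, C9 and C4. C3-C5 rises to a double bond. C5-C6 drops to a single bond, C2-C3 drops to a single bond, and C4-C9 drops to a single bond. As drawn, from left to right, this step is a Diels-Alder reaction.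

The saddle point and the minima on both sides were optimised at B3LYP-D3(BJ)/def2-SVP. At that saddle point the reacting atoms form a ring of six atoms; the shape is exo, with formyl as the reference group, and s-cis. Every other level here is a single point on those structures. I want a barrier for this step, and any barrier comes with a level attached. How high is it at the level of the geometry, and what do the other levels give?

From here on, unless the sentence names something else, read every energy as electronic energy at B3LYP-D3(BJ)/def2-SVP in the gas phase and every barrier as measured from the separated molecules. For the step as drawn, the calculation gives a 14.8 kcal/mol barrier in electronic energy above the separated molecules at B3LYP-D3(BJ)/def2-SVP in the gas phase. A single point on the same structures returns an 18.1 kcal/mol barrier in electronic energy above the separated molecules at B3LYP-D3(BJ)/def2-TZVP//B3LYP-D3(BJ)/def2-SVP in the gas phase. Next stands an 18.3 kcal/mol barrier in electronic energy above the separated molecules at ωB97X-D/def2-SVP//B3LYP-D3(BJ)/def2-SVP in the gas phase. Then comes a 19.6 kcal/mol barrier in electronic energy above the separated molecules at ωB97X-D/6-311+G(d,p)//B3LYP-D3(BJ)/def2-SVP in the gas phase. The last single point brings a 21.2 kcal/mol barrier in electronic energy above the separated molecules at ωB97X-D/def2-TZVP//B3LYP-D3(BJ)/def2-SVP in the gas phase.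

Now the reaction energies, in the same order of levels. The optimised structures themselves give a reaction energy of -36.4 kcal/mol in electronic energy between the separate, relaxed molecules of the two sides at B3LYP-D3(BJ)/def2-SVP in the gas phase. The single points start with a reaction energy of -29.8 kcal/mol in electronic energy between the separate, relaxed molecules of the two sides at B3LYP-D3(BJ)/def2-TZVP//B3LYP-D3(BJ)/def2-SVP in the gas phase. Next stands a reaction energy of -47.1 kcal/mol in electronic energy between the separate, relaxed molecules of the two sides at ωB97X-D/def2-SVP//B3LYP-D3(BJ)/def2-SVP in the gas phase. Then comes a reaction energy of -43.1 kcal/mol in electronic energy between the separate, relaxed molecules of the two sides at ωB97X-D/6-311+G(d,p)//B3LYP-D3(BJ)/def2-SVP in the gas phase. The series closes with a reaction energy of -40.8 kcal/mol in electronic energy between the separate, relaxed molecules of the two sides at ωB97X-D/def2-TZVP//B3LYP-D3(BJ)/def2-SVP in the gas phase.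

How far from the geometry's own level does each barrier lie? Taking the same order again, from B3LYP-D3(BJ)/def2-SVP to B3LYP-D3(BJ)/def2-TZVP//B3LYP-D3(BJ)/def2-SVP the barrier, counted from the separated molecules, rises by 3.3 kcal/mol; both barriers are in electronic energy in the gas phase. Next, from B3LYP-D3(BJ)/def2-SVP to ωB97X-D/def2-SVP//B3LYP-D3(BJ)/def2-SVP the barrier, counted from the separated molecules, rises by 3.5 kcal/mol; both barriers are in electronic energy in the gas phase. Then, from B3LYP-D3(BJ)/def2-SVP to ωB97X-D/6-311+G(d,p)//B3LYP-D3(BJ)/def2-SVP the barrier, counted from the separated molecules, rises by 4.8 kcal/mol; both barriers are in electronic energy in the gas phase. Finally, from B3LYP-D3(BJ)/def2-SVP to ωB97X-D/def2-TZVP//B3LYP-D3(BJ)/def2-SVP the barrier, counted from the separated molecules, rises by 6.4 kcal/mol; both barriers are in electronic energy in the gas phase.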